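`C[N:8](C)Cc1cccc(Cl)c1.[CH3:2][Br:6]`

N8 carries two methyl groups and a benzyl group, and the ring of that benzyl group has a chlorine meta to the methylene. C2 is a methyl carbon with Br6 on it. You can see both atoms in the step as drawn: `C[N:8](C)Cc1cccc(Cl)c1.[CH3:2][Br:6]>>C[N+:8](C)(Cc1cccc(Cl)c1)[CH3:2].[Br-:6]`. The step drawn here, read from left to right, is a Menshutkin reaction (an amine with an alkyl halide). What has to change? N8-C2 forms and C2-Br6 breaks. The neutral pair on the left ends as a cation with its formal charge on N8 and a bromide anion.

What would you expect from these structures alone? The forecaster reasoned that N8 would attack C2 from the back and push out bromide in one concerted substitution. It reasoned that the small methyl carbon would offer an easy approach. The forecaster thought the chlorine would pull electron density through the ring and make N8 a weaker nucleophile. The forecaster expected that to add to the barrier. The forecaster pictured a charge-separating transition state that a polar medium would stabilise. For the overall step, the forecaster reasoned that the new carbon-nitrogen bond would outweigh the lost carbon-bromine bond. It thought the solvent would pay for the charge separation. The reaction should therefore release energy.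

How high is the barrier? Energies are given in electronic energy at ωB97M-V/def2-TZVP//B3LYP-D3(BJ)/ma-def2-SVP (with p functions on hydrogen) in a conductor-like polarizable continuum model of acetonitrile, unless something else is named, and a barrier is counted from the separated molecules; the geometries were optimised in that medium too. The bare electronic energy is where you begin, and for this saddle point the calculation gives a barrier of 10.4 kcal/mol in electronic energy above the separated molecules at ωB97M-V/def2-TZVP//B3LYP-D3(BJ)/ma-def2-SVP (with p functions on hydrogen) in a conductor-like polarizable continuum model of acetonitrile. The blind forecast of 23.0 kcal/mol for the barrier in electronic energy above the separated molecules at ωB97M-V/def2-TZVP//B3LYP-D3(BJ)/ma-def2-SVP (with p functions on hydrogen) in a conductor-like polarizable continuum model of acetonitrile came out 12.6 kcal/mol too high.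

Now go up the ladder of energies. Zero-point energy comes in first, and the computed value is a barrier of 12.0 kcal/mol in electronic energy with zero-point energy above the separated molecules at ωB97M-V/def2-TZVP//B3LYP-D3(BJ)/ma-def2-SVP (with p functions on hydrogen) in a conductor-like polarizable continuum model of acetonitrile. Enthalpy comes next, with a barrier of 11.8 kcal/mol in enthalpy above the separated molecules at ωB97M-V/def2-TZVP//B3LYP-D3(BJ)/ma-def2-SVP (with p functions on hydrogen) in a conductor-like polarizable continuum model of acetonitrile.

What is the next rung? The free energy of activation is the free-energy gap between the saddle point and the starting state, the quantity that sets the rate of a step. In the harmonic treatment the calculation finds a barrier of 22.9 kcal/mol in free energy (harmonic, 1 atm) above the separated molecules at ωB97M-V/def2-TZVP//B3LYP-D3(BJ)/ma-def2-SVP (with p functions on hydrogen) in a conductor-like polarizable continuum model of acetonitrile. What about the low modes? Here you read a barrier of 23.5 kcal/mol in free energy (low modes after Grimme, 1 atm) above the separated molecules at ωB97M-V/def2-TZVP//B3LYP-D3(BJ)/ma-def2-SVP (with p functions on hydrogen) in a conductor-like polarizable continuum model of acetonitrile. Now take the standard state. You meet a barrier of 21.0 kcal/mol in free energy (harmonic, 1 M) above the separated molecules at ωB97M-V/def2-TZVP//B3LYP-D3(BJ)/ma-def2-SVP (with p functions on hydrogen) in a conductor-like polarizable continuum model of acetonitrile for the harmonic treatment. The low-mode treatment at that standard state brings a barrier of 21.6 kcal/mol in free energy (low modes after Grimme, 1 M) above the separated molecules at ωB97M-V/def2-TZVP//B3LYP-D3(BJ)/ma-def2-SVP (with p functions on hydrogen) in a conductor-like polarizable continuum model of acetonitrile.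

So far every count has started from the separated molecules. From where else could you count? The two partners can sit together in a complex, a minimum at the reactant end of the path. Start from that minimum, and the electronic count comes to a barrier of 11.2 kcal/mol in electronic energy above the complex of the two partners at ωB97M-V/def2-TZVP//B3LYP-D3(BJ)/ma-def2-SVP (with p functions on hydrogen) in a conductor-like polarizable continuum model of acetonitrile. Stay at that zero, and the free-energy count comes to a barrier of 13.7 kcal/mol in free energy (low modes after Grimme, 1 M) above the complex of the two partners at ωB97M-V/def2-TZVP//B3LYP-D3(BJ)/ma-def2-SVP (with p functions on hydrogen) in a conductor-like polarizable continuum model of acetonitrile.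

Where does the step lead? The two sides show a -24.1 kcal/mol reaction energy in electronic energy between the separate, relaxed molecules of the two sides at ωB97M-V/def2-TZVP//B3LYP-D3(BJ)/ma-def2-SVP (with p functions on hydrogen) in a conductor-like polarizable continuum model of acetonitrile. The blind forecast of -14.0 kcal/mol for the reaction energy in electronic energy between the separate, relaxed molecules of the two sides at ωB97M-V/def2-TZVP//B3LYP-D3(BJ)/ma-def2-SVP (with p functions on hydrogen) in a conductor-like polarizable continuum model of acetonitrile came out 10.1 kcal/mol too high. The path shows a -26.6 kcal/mol reaction energy in electronic energy between the minima at the two ends of the path at ωB97M-V/def2-TZVP//B3LYP-D3(BJ)/ma-def2-SVP (with p functions on hydrogen) in a conductor-like polarizable continuum model of acetonitrile. The geometry level shows a -28.7 kcal/mol reaction energy in electronic energy between the minima at the two ends of the path at B3LYP-D3(BJ)/ma-def2-SVP (with p functions on hydrogen) in a conductor-like polarizable continuum model of acetonitrile.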